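`C[N:2]=[N+:8]=[N-:1].CC(C)[C:6]1=[CH:9]CCC1`

I begin with the ring where the bonds change. Five atoms make it: N2, N8, N1, C9 and C6. Here is the reaction as drawn: `C[N:2]=[N+:8]=[N-:1].CC(C)[C:6]1=[CH:9]CCC1>>CC(C)[C@@:6]12CCC[C@@H:9]1[N:1]=[N:8][N:2]2C`. As drawn, from left to right, this step is a 1,3-dipolar cycloaddition of an azide to an alkene.

I read the left side now. The azide is a chain of three nitrogens: N2, N8 and N1. N2 carries the methyl group. N8 carries the formal plus charge and N1 the formal minus charge. The alkene is a five-membered carbon ring with its double bond between C6 and C9. C6 carries the isopropyl group. C9 carries one hydrogen.

Then the right side. Two bonds form: N2-C6 and N1-C9. Each end of the azide chain is now joined to one carbon of the old double bond. N8 stays in the middle of the chain and gains no new partner. C6 holds N2, C9, the isopropyl group and a ring methylene. C9 holds N1, C6, a ring methylene and its hydrogen. A new ring closes, and it shares C6-C9 with the carbon ring. C6-C9 drops to a single bond. N2-N8 drops to a single bond too. The formal charges are gone. I am sure of that much from the drawing alone.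

Now I need the path, and the terms for it. Unless something else is named, an energy here is an electronic energy at B3LYP-D3(BJ)/def2-SVP in the gas phase and a barrier is counted from the complex of the two partners. Bond orders are Wiberg bond orders in the IAO basis. The path has a single stage.

I take the pair N2 and C6 and the pair N1 and C9, and I keep my eye on these two distances. 4% of the way along the stretch of the path in which the bonds change, the electronic energy at B3LYP-D3(BJ)/def2-SVP in the gas phase lies 10.8 kcal/mol above the complex of the two partners; N2-C6 measures 2.53 Å (bond order 0.06), N1-C9 measures 2.56 Å (0.06).

Where does the transition state lie? The transition state comes at 40% of the stretch of the path in which the bonds change. How high is it? The calculation finds a barrier that comes to 18.3 kcal/mol in electronic energy above the complex of the two partners at B3LYP-D3(BJ)/def2-SVP in the gas phase. Right beside it stands a barrier that comes to 22.9 kcal/mol in electronic energy above the complex of the two partners at ωB97M-V/def2-TZVP//B3LYP-D3(BJ)/def2-SVP in the gas phase. Is this saddle point early or late? Early or late is judged here by the bond orders: on average the two forming bonds have come 33% of their way at the transition state (early under 40%, late over 60%), which makes it early; the place on the way, in per cent of the stretch, is a second measure.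

I go back to N2-C6 and N1-C9 and read them once more. 99% of the way along the stretch of the path in which the bonds change, the electronic energy at B3LYP-D3(BJ)/def2-SVP in the gas phase lies 15.4 kcal/mol below the complex of the two partners; N2-C6 measures 1.62 Å (bond order 0.87), N1-C9 measures 1.52 Å (0.96). The point at 99% of that stretch is not the path's end: its energy stands 9.2 kcal/mol above the minimum at the product end of the path. The step has a reaction energy that comes to -24.6 kcal/mol in electronic energy between the minima at the two ends of the path at B3LYP-D3(BJ)/def2-SVP in the gas phase.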